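I read the groups off the drawing before anything else. The reactant is `C=[C:7](C)[N+:4](/C(N)=[C-:9]/C)=[CH2:1]`. N4 carries a formal positive charge and three carbon neighbours. One is the methylene carbon C1, drawn with a double bond to N4. One is C7, which bears a methyl group and a terminal methylene group. The third is an unlabelled carbon that bears the amino group. That carbon is double-bonded to C9. C9 carries a methyl group and a formal negative charge.

Now the product, `C=[C:7](C)/[C:9](C)=C(/N)[N:4]=[CH2:1]`. C7 sits on C9 there. N4 has two neighbours and no formal charge. So two bonds change as drawn: C9-C7 forms and C7-N4 breaks. I count the atoms involved: C7, N4, the amino-bearing carbon, C9. That is a ring of four atoms at the saddle point. Both formal charges are gone in the product.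

What would one expect from the drawings alone? The forecaster reasoned that the cationic nitrogen and the relief of charge should let bond breaking run ahead of bond making. It pictured C7 bridging N4 and C9, and it expected the old bond to be strongly stretched there. The new contact was expected to be longer than the stretched old bond. The forecaster judged that a tight bridging geometry should cost a middling barrier.

I commit to the geometry question next. How long are the two bonds at the saddle point? The calculation gives 2.00 Å for C9-C7 and 1.55 Å for C7-N4 at the transition state. On the forming bond: the forecast of 2.20 Å for C9-C7 is 0.20 Å longer than the calculated value. On the breaking bond: the forecast of 2.00 Å for C7-N4 is 0.45 Å longer than the calculated value.

Lengths alone do not tell me each bond's share of its change. I need bond orders, and a word on what they mean: the charges are IAO charges and the bond orders are of Wiberg's kind, in the IAO basis, at B3LYP-D3(BJ)/def2-SVP on the data set's geometries. The calculation gives a bond order of 0.46 for C9-C7 at the transition state and a bond order of 0.80 for C7-N4. On how far each has come: C9-C7 has made 44% of its change in bond order, and C7-N4 has made 15% of its change in bond order. On the two changing bonds: the blind forecast that C7-N4 would be further along than C9-C7 at the transition state does not hold: at the transition state, C9-C7 is further along than C7-N4.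

Where does that place the saddle point between the two sides? The calculation says that on average the two forming and breaking bonds stand at 29% of their change in bond order at the transition state, and the saddle point is early.

I also want to know how the formal charges look in this picture. The calculation puts a charge of -0.15 e on C9 at the transition state and a charge of 0.02 e on N4.

Only now the energies. The convention comes before any value: barriers are counted from the reactant as the data set optimised it on its own; unless something else is named they are given in electronic energy, in the gas phase, at B3LYP-D3/TZVP. The energies are the RGD1 data set's own, at B3LYP-D3/TZVP; the set assigned the saddle point to this reaction with a trained classifier and reports no path followed from it at a DFT level; bond orders and charges are ours, at B3LYP-D3(BJ)/def2-SVP on the data set's geometries. How high is the climb? The calculation gives a barrier of 10.8 kcal/mol in electronic energy at B3LYP-D3/TZVP in the gas phase (above the reactant as the data set optimised it on its own). On the barrier: the blind forecast of 25.0 kcal/mol for the barrier in electronic energy at B3LYP-D3/TZVP in the gas phase (above the reactant as the data set optimised it on its own) lies 14.2 kcal/mol over the calculated value.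

How do the two sides compare? The calculation gives a -65.6 kcal/mol reaction energy in electronic energy at B3LYP-D3/TZVP in the gas phase (between the molecules of the two sides, each as the data set optimised it on its own). That leaves the way back, for which the calculation gives a reverse barrier in electronic energy at B3LYP-D3/TZVP in the gas phase (above the product as the data set optimised it on its own) that comes to 76.5 kcal/mol.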